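Let us start at the reactant end, with both partners still intact on the board. One is `[H]/[O+]=[C-:7]/[N:9]=[O:4]`: a carbon C7 that bears a formal negative charge, joined on one side to a protonated oxygen with a formal positive charge and on the other side to N9, which is drawn with a double bond to O4. The other partner is `[NH:5]=[CH2:8]`, a methylene end C8 drawn with a double bond to N5, and N5 carries one hydrogen.

The product is `O[C:7]1=[N:9][O:4][NH:5][CH2:8]1`, a ring of five atoms with a hydroxyl group on C7. We read the ring round: C7, N9, O4, N5, C8 and back to C7. So two bonds form. C8-C7 forms between the two carbons, and N5-O4 forms between the imine nitrogen and the nitroso oxygen. Inside the partners, C8-N5 drops to a single bond, O4-N9 and the bond from C7 to the protonated oxygen drop to single bonds as well, and C7-N9 rises to a double bond. At the transition state the reacting atoms form a ring of five atoms.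

What do we want to know as we walk along? Where on the path does the transition state lie? How high is it? And where do the two new bonds stand at each place where we stop?

Two conventions go on the side of the board. For the energies, energies are given in electronic energy at B3LYP-D3(BJ)/def2-SVP in the gas phase, unless something else is named, and a barrier is counted from the complex of the two partners. For the bonds, the bond orders are of Wiberg's kind, in the IAO basis.

We stop at the start of the stretch and look at the two gaps that have to close, carbon to carbon and nitrogen to oxygen. In the calculation, at 3% of the stretch of the path in which the bonds change the electronic energy at B3LYP-D3(BJ)/def2-SVP in the gas phase is 6.9 kcal/mol above the complex of the two partners, with C8-C7 at 2.55 Å (bond order 0.07), N5-O4 at 2.63 Å (0.05).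

Next we ask for the top of the profile. The transition state comes at 38% of the stretch of the path in which the bonds change. Judged by how far the bond changes have come, the transition state is early. Its height comes out as an 11.8 kcal/mol barrier in electronic energy above the complex of the two partners at B3LYP-D3(BJ)/def2-SVP in the gas phase. On the same geometries, the second method yields a 14.6 kcal/mol barrier in electronic energy above the complex of the two partners at ωB97M-V/def2-TZVP//B3LYP-D3(BJ)/def2-SVP in the gas phase.

Is there anything else on the way, a second hump or a resting place? The path has a single stage.

Now we keep our eyes on the same two contacts and step past the top. What we look at is again the pair of distances and the pair of bond orders. Here at 48% of the stretch of the path in which the bonds change the electronic energy at B3LYP-D3(BJ)/def2-SVP in the gas phase is 10.5 kcal/mol above the complex of the two partners, with C8-C7 at 1.95 Å (bond order 0.50), N5-O4 at 2.22 Å (0.34).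

That leaves each new bond's own midpoint. For the carbon-carbon contact, C8-C7 reaches half of its change at 47% of the stretch of the path in which the bonds change. For the nitrogen-oxygen contact, N5-O4 reaches half of its change at 60% of that stretch.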